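Two reaction energies can be quoted for one step: how far apart are they for this ketene and this alkyne, and which way does the correction run?

Look at the groups around the reacting atoms in the drawing: `CC[C:5](CC)=[C:1]=O.CO[C:4]#[CH:6]>>CC[C:5]1(CC)[C:1](=O)[C:4](OC)=[CH:6]1`. As drawn, from left to right, this step is a [2+2] cycloaddition of a ketene with an alkyne to a cyclobutenone.

On the left, the ketene has C5 and C1 joined by a double bond. C5 carries two ethyl groups, and C1 carries a doubly bonded oxygen. The alkyne has C4 and C6 joined by a triple bond; C4 carries a methoxy group through its oxygen, and C6 carries one hydrogen. On the right stands a single molecule, the cyclobutenone, built on a four-membered carbon ring. Two bonds form: C5-C6 and C1-C4, each joining a ketene carbon to an alkyne carbon. None of the drawn bonds breaks. C5-C1 drops to a single bond. C4-C6, triple in the alkyne, is the double bond of the ring. On the product side the methoxy group stands on a double-bonded ring carbon joined directly to the carbonyl carbon, and C5 is the one saturated ring atom.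

The class is one in which two molecules become one; both reaction energies are differences between the separate, relaxed molecules of the two sides, product side less reactant side; a single level serves throughout, B3LYP-D3(BJ)/def2-SVP in the gas phase, for geometries and harmonic frequencies too; free energies are for ideal gases at 298.15 K, each species at 1 atm; the entropy term of a correction is minus that temperature times the change of entropy, so a loss of entropy gives it a plus sign. The electronic reaction energy of this step, -55.2 kcal/mol, becomes -38.5 kcal/mol in free energy: the correction amounts to +16.7 kcal/mol. Two molecules end as one, so free motion has turned into vibration: the entropy term alone comes to +13.9 kcal/mol; beside the entropy term stands +2.8 kcal/mol of zero-point energy and thermal enthalpy. Leaving the class aside and counting all 30,148 computed steps in which two molecules become one, none larger than 28 non-hydrogen atoms, the middle one of the corrections is +18.1 kcal/mol; four in five stay between +16.0 kcal/mol and +19.8 kcal/mol; without a class to go by, the rule by the count of molecules gives the estimate: the electronic reaction energy plus 18.1 kcal/mol, with a margin of 2.1 kcal/mol. That margin comes from the classes counted, most of them cycloadditions, and does not hold for every class: many steps that join two molecules add only about 15 kcal/mol. In this one class 108 steps are counted: median correction +16.4 kcal/mol, four fifths of them between +15.1 kcal/mol and +18.1 kcal/mol; this step's own correction lies inside that range. To estimate the reaction energy in free energy of a further step of this class, add 16.4 kcal/mol to its electronic reaction energy and allow a margin of 1.7 kcal/mol (how far that range reaches from its median: at least four in five of the counted steps stay within that margin); such a margin covers the correction alone and says nothing of how accurate either reaction energy is. On this step the rule by the count of molecules gives -37.1 kcal/mol against -38.5 kcal/mol computed: 1.4 kcal/mol apart, inside the count's margin of 2.1 kcal/mol. The class's rule yields -55.2 kcal/mol plus 16.4 kcal/mol, that is -38.8 kcal/mol, and leaves 0.3 kcal/mol to the computed -38.5 kcal/mol: inside the class's margin of 1.7 kcal/mol; here the class's rule comes nearer.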